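In `N#C[C:4]1=[CH:8][CH:3]=[CH:1]C1` a cyano group sits on C4, one end of the diene, while C1, the other end, bears a hydrogen; a ring methylene links C1 and C4, and C8 and C3 lie between them on the other side of the five-membered ring. In `CC[CH:9]=[S:5]` an ethyl group and a hydrogen sit on C9, and S5 bears no substituent. The reaction as drawn is `N#C[C:4]1=[CH:8][CH:3]=[CH:1]C1.CC[CH:9]=[S:5]>>CC[C@@H:9]1[C@@H:1]2C[C@@:4](C#N)([CH:8]=[CH:3]2)[S:5]1`. The step drawn here, read from left to right, is a hetero-Diels-Alder reaction of a diene with a thiocarbonyl compound. Two bonds form, C1-C9 and C4-S5. C9-S5 drops to a single bond, C3-C8 rises to a double bond, and C1-C3 and C8-C4 each drop to a single bond. In the product C4 bears the cyano group, S5, C8 and the methylene carbon, whereas C1 is bonded to C9, C3, the methylene carbon and a hydrogen.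

The drawing settles which atoms are joined, and it carries no energy. The saddle point and the minima on both sides were optimised at B3LYP-D3(BJ)/def2-SVP, and each other level discussed here is a single point on those structures. The saddle point is exo, with the ethyl group as the reference group, and its reacting atoms form a ring of six atoms: C1, C3, C8, C4, S5 and C9. How high does this saddle point stand at the level that located it? What barrier and what reaction energy does each single point assign to the same structures, and by how much does each barrier differ from the first?

Unless the sentence names something else, read every energy as electronic energy at B3LYP-D3(BJ)/def2-SVP in the gas phase and every barrier as measured from the separated molecules. The optimisation level itself gives a barrier of 4.0 kcal/mol in electronic energy above the separated molecules at B3LYP-D3(BJ)/def2-SVP in the gas phase. For the two sides of the step it gives a reaction energy that comes to -23.8 kcal/mol in electronic energy between the separate, relaxed molecules of the two sides at B3LYP-D3(BJ)/def2-SVP in the gas phase.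

Single points at M06-2X/6-31G(d) come next. These energies yield a barrier of 6.8 kcal/mol in electronic energy above the separated molecules at M06-2X/6-31G(d)//B3LYP-D3(BJ)/def2-SVP in the gas phase. The step then carries a reaction energy that comes to -28.4 kcal/mol in electronic energy between the separate, relaxed molecules of the two sides at M06-2X/6-31G(d)//B3LYP-D3(BJ)/def2-SVP in the gas phase. As for the shift, going from B3LYP-D3(BJ)/def2-SVP to M06-2X/6-31G(d)//B3LYP-D3(BJ)/def2-SVP, in electronic energy in the gas phase, raises the barrier, counted from the separated molecules, by 2.8 kcal/mol.

The remaining single points use ωB97X-D/def2-TZVP. On the same structures they yield a barrier of 12.6 kcal/mol in electronic energy above the separated molecules at ωB97X-D/def2-TZVP//B3LYP-D3(BJ)/def2-SVP in the gas phase. The step here carries a reaction energy that comes to -23.9 kcal/mol in electronic energy between the separate, relaxed molecules of the two sides at ωB97X-D/def2-TZVP//B3LYP-D3(BJ)/def2-SVP in the gas phase. For this level the shift reads as follows in the barrier's own terms: going from B3LYP-D3(BJ)/def2-SVP to ωB97X-D/def2-TZVP//B3LYP-D3(BJ)/def2-SVP, in electronic energy in the gas phase, raises the barrier, counted from the separated molecules, by 8.6 kcal/mol.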